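The groups on and next to the reacting atoms are where I start in the drawing: `CC(C)[C:7]1([Se@@:9](C)=[O:2])CC[CH2:6]1>>CC(C)[C:7]1=[CH:6]CC1.C[Se:9][OH:2]`. As drawn, from left to right, this step is a selenoxide syn elimination. The reactant is built on a four-membered carbon ring. C7 is a ring carbon with no hydrogen on it, and it carries an isopropyl group and Se9. Se9 carries a methyl group and a doubly bonded oxygen, O2. C6 is the ring neighbour of C7, a methylene carbon, and H6 is one of its two hydrogens. The other two ring carbons are plain methylene groups that link C6 back round to C7. The oxygen O2 picks up H6 from C6: O2-H6 forms and C6-H6 breaks. C7-Se9 breaks in the same step, Se9-O2 drops to a single bond, and C6-C7 rises to a double bond. New in the products are a ring alkene, with the isopropyl group on C7 and one hydrogen on C6, and a small selenium molecule in which Se9 bears the methyl group and a hydroxyl oxygen. Barriers from the reactant at its lowest located minimum, in electronic energy, in the gas phase, on geometries optimised at B3LYP-D3(BJ)/def2-SVP. At B3LYP-D3(BJ)/def2-SVP this step's barrier is 18.5 kcal/mol, at B3LYP-D3(BJ)/def2-TZVP 21.0 kcal/mol: a move by +2.5 kcal/mol. Eight of ten of the 151 steps of its class computed alike show a move between +1.6 kcal/mol and +3.2 kcal/mol, with a median of +2.6 kcal/mol: this step lies inside that span. For a next step of this class computed alike, add the class's median to its barrier at B3LYP-D3(BJ)/def2-SVP and allow 1.0 kcal/mol either way for the barrier at B3LYP-D3(BJ)/def2-TZVP: in eight of ten cases or more a counted step stayed within the allowance. Taken as it is, this step's barrier at B3LYP-D3(BJ)/def2-SVP misses the one at B3LYP-D3(BJ)/def2-TZVP by 2.5 kcal/mol; with the median added the sum reads 21.1 kcal/mol and misses by 0.1 kcal/mol: within the allowance. This step does not belong to the 151 steps counted.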